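`O=[C:8]1[O:4][C@@H:11]2[CH:10]=[CH:2][C@@:3]1(Cl)[CH:1]=[C:9]2c1ncco1>>O=[C:8]=[O:4].Cl[c:3]1[cH:2][cH:10][cH:11][c:9](-c2ncco2)[cH:1]1`

`CC(C)(C)[C:9]1=[CH:1][C@:3]2(Cl)[C:8](=O)[O:4][C@H:11]1[CH:10]=[CH:2]2>>O=[C:8]=[O:4].CC(C)(C)[c:9]1[cH:11][cH:10][cH:2][c:3](Cl)[cH:1]1`

One class holds both reactions shown: taken from left to right as drawn, either one is a retro-Diels-Alder loss of carbon dioxide from the bicyclic adduct of a 2-pyrone and an alkyne.

One change separates the two drawings: the oxazol-2-yl member carries an oxazol-2-yl ring on C9, and the tert-butyl member carries a tert-butyl group on that atom. The rest of my reading applies to both members. On the left-hand side stands one molecule: a six-membered carbon ring with double bonds C1-C9 and C2-C10, bridged between C3 and C11 by an ester link made of C8 and O4. C3 also bears the chlorine. On the right-hand side stand two molecules: carbon dioxide, built from C8, O4 and the carbonyl oxygen, and a benzene ring with chlorine on C3 and the group on C9. Two bonds break, C3-C8 and C11-O4, and the bridge is gone. No pair of atoms unconnected on the left is connected on the right. O4-C8 rises to a double bond. In the benzene ring, C3-C2, C3-C1, C10-C11 and C11-C9 gain double-bond character, and C2-C10 and C1-C9, drawn double on the left, become ring bonds of that benzene ring. On the left, the group sits on C9, directly next to C11, whose bond to O4 breaks. C1 stands between C9 and C3, whose bond to C8 breaks. On the right, the group is a substituent on the benzene ring, with that same C1 between it and the chlorine-bearing C3.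

In the solvent model no structure is relaxed again: reactants and products stand as optimised in the gas phase; both reaction energies are defined alike: the difference between the separate, relaxed molecules of the two sides, with the left-hand side subtracted; reaction energies are ranked with their signs, the more negative being the lower, and not ranked at 1.0 kcal/mol or less apart; the level B3LYP-D3(BJ)/def2-SVP and electronic energy are common to the four reaction energies.

In the gas phase the oxazol-2-yl member shows a reaction energy of -51.4 kcal/mol, the tert-butyl member one of -49.1 kcal/mol; the two differ by 2.3 kcal/mol, with the oxazol-2-yl member the lower.

The oxazol-2-yl member's reaction energy in a conductor-like polarizable continuum model of toluene amounts to -50.0 kcal/mol, the tert-butyl member's to -47.3 kcal/mol; the difference comes to 2.7 kcal/mol, and the lower value belongs to the oxazol-2-yl member.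

The difference, the tert-butyl member's reaction energy less the oxazol-2-yl member's, is what a formal exchange would cost or give: the tert-butyl member's reaction forwards together with the oxazol-2-yl member's backwards.

The shifts from the gas phase to the conductor-like model of toluene are +1.4 kcal/mol (the oxazol-2-yl member) and +1.8 kcal/mol (the tert-butyl member); the difference between the two changes by 0.4 kcal/mol, from +2.3 kcal/mol to +2.7 kcal/mol.

The count for this class covers 326 pairs built from 245 reactions: a pair's difference changes by a median of 0.1 kcal/mol, against 1.6 kcal/mol for a reaction energy alone, both as sizes; in eight pairs out of ten the change is 0.3 kcal/mol or less; for the 247 pairs that can be ranked in the gas phase, the ranking in the conductor-like model of toluene is the same in 239, reversed in none and too close to call in 8; that count includes this pair.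

Looking ahead to the next pair of this class, take the difference as it stands in the gas phase and use that value in the conductor-like model of toluene: eight pairs out of ten stay within 0.3 kcal/mol; the ranking is kept in 239 of 247 ranked pairs; single reaction energies are shifted at least twice as much, 1.6 kcal/mol against 0.1 kcal/mol in the median; what is measured is the change of medium, not the error of the continuum model.

Held against that rule, this pair's difference changes by 0.4 kcal/mol, outside the rule's 0.3 kcal/mol; the ranking is the same both times: the oxazol-2-yl member lies lower in the gas phase and in the conductor-like model of toluene.

How often such an estimate holds was counted on some computed cases of the class; for further cases it may hold less often.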